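`COC[C@@]1(C)C[C@:5]2(C)[N:9]=[CH:1][C@H:7]1[N:3]=[N:2]2>>COC[C@@]1(C)C[C:5](C)=[N:9][CH:1]=[CH:7]1.[N:3]#[N:2]`

`C[C@]1(C=O)C[C@:5]2(C)[N:9]=[CH:1][C@H:7]1[N:3]=[N:2]2>>C[C@]1(C=O)C[C:5](C)=[N:9][CH:1]=[CH:7]1.[N:3]#[N:2]`

The pair shown is made of two reactions of a single class: each time, from left to right as drawn, a retro-Diels-Alder loss of dinitrogen from the bridged adduct of an azine and an alkene or allene.

The methoxymethyl member and the formyl member differ in one group: the methoxymethyl group of the one stands where the formyl group of the other stands. On the left-hand side of each reaction is one bridged bicyclic molecule. C5 and C7 are its bridgeheads, and three bridges of two atoms join them: N2 and N3, N9 and C1, and a ring methylene with a quaternary carbon. On the right-hand side are two molecules: dinitrogen, made of N2 and N3, and a six-membered ring with N9 as its one nitrogen atom. In both reactions C5-N2 breaks and N3-C7 breaks. C1-N9 drops to a single bond. C5-N9 rises to a double bond, C7-C1 rises to a double bond, and N2-N3 rises to a triple bond. The changed group sits on the quaternary carbon on both sides, bonded through its methylene carbon in the methoxymethyl member and through its carbonyl carbon in the formyl member. That quaternary carbon is next to C7 and two bonds from C5, and its own bonds stay as drawn.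

Structures are not part of the comparison: reactants and products are the gas-phase ones in both media; the four reaction energies are electronic energies, computed at B3LYP-D3(BJ)/def2-SVP; both reaction energies are defined alike: the difference between the separate, relaxed molecules of the two sides, with the left-hand side subtracted; a difference of 1.0 kcal/mol or less is too close to call; above that, the lower reaction energy is the more negative or less positive one. In the gas phase, -32.2 kcal/mol is computed as the reaction energy of the methoxymethyl member, -34.1 kcal/mol as that of the formyl member; the two differ by 1.9 kcal/mol, with the formyl member the lower. In a conductor-like polarizable continuum model of acetonitrile the reaction energy of the methoxymethyl member is -29.8 kcal/mol and that of the formyl member -31.3 kcal/mol: the formyl member is lower in reaction energy by 1.5 kcal/mol. The formyl member's reaction energy less the methoxymethyl member's equals the energy of an exchange on paper, in which the formyl member's reaction runs forwards and the methoxymethyl member's backwards. On going from the gas phase to the conductor-like model of acetonitrile the reaction energy of the methoxymethyl member shifts by +2.4 kcal/mol, the one of the formyl member by +2.8 kcal/mol; with its sign, the difference is -1.9 kcal/mol before and -1.5 kcal/mol after the change, 0.4 kcal/mol apart. Within the class (416 counted pairs from 385 reactions), one reaction energy shifts by 2.4 kcal/mol and a pair's difference by 0.3 kcal/mol (median sizes); in eight pairs out of ten the difference changes by 0.7 kcal/mol at most; a lower member can be named in the gas phase in 191 pairs: in the conductor-like model of acetonitrile the same member is lower in 157, the other in none, and the call is too close in 34; the pairs counted for the class include this pair. If a further pair from the class is to be judged, estimate the difference in the conductor-like model of acetonitrile by the one in the gas phase; eight times out of ten the two lie within 0.7 kcal/mol; the lower member stays the lower in 157 of 191 pairs that can be ranked; for a single reaction energy the median shift is 2.4 kcal/mol: at least twice a difference's 0.3 kcal/mol; the counts compare one setting with the other and give no verdict on the continuum model. Held against that rule, this pair's difference changes by 0.4 kcal/mol, within the rule's 0.7 kcal/mol; the ranking is the same both times: the formyl member lies lower in the gas phase and in the conductor-like model of acetonitrile.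

How often such an estimate holds was counted on some computed cases of the class; for further cases it may hold less often.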